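What could the forecaster see? It saw the drawn structures, the bonds that change, the level, the medium and the question put to it. It saw no number of the calculation.

The step as drawn runs `FC(F)(F)[C@@H]1C[C@@H:4]2[N:6]=[N:3][C@H:5]1[CH:8]=[N:7]2>>FC(F)(F)[C@@H]1C[CH:4]=[N:7][CH:8]=[CH:5]1.[N:3]#[N:6]`. As drawn, from left to right, this step is a retro-Diels-Alder loss of dinitrogen from the bicyclic adduct of an azine and an alkene.

What do the structures show? C4 and C5 are the bridgeheads of the bicycle. Three bridges join them: the azo unit of N6 and N3, the unit of C8 and N7 with its double bond, and a pair of carbons. In that pair a methylene stands on C4, and the carbon bearing the trifluoromethyl group stands on C5. Two bonds break, C5-N3 and N6-C4, and N3 and N6 leave as dinitrogen. In the remaining ring, C4-N7 rises to a double bond, C5-C8 rises to a double bond, and N7-C8 drops to a single bond, while in the departing dinitrogen N3-N6 rises to a triple bond.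

How high should the barrier be? The forecaster reasoned that the pi system developing on the carbon framework would stabilize the breaking bonds. It concluded that this help would lower the barrier.

Which of the two bonds should be the longer at the transition state? The forecaster reasoned that N7 would stabilize the partial radical or cationic character building at C4 through its lone pair and developing double bond, though it was probably mistaken about the lone pair, which lies in the plane of the imine and overlaps poorly with the orbital developing at C4. The forecaster judged that the trifluoromethyl carbon next to C5 would offer no such stabilization. So it expected N6-C4 to be the longer bond at the transition state.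

Where should the transition state stand on the path? The forecaster judged that it would be central because of how far the two bonds should have stretched from their reactant lengths.

Now the calculation, and the energies of the step. Energies are given in free energy (harmonic, 1 M) at ωB97X-D/def2-SVP//B3LYP-D3(BJ)/def2-SVP in the gas phase, unless something else is named, and a barrier is counted from the minimum at the reactant end of the path. The step as a whole carries a reaction energy of -42.6 kcal/mol in free energy (harmonic, 1 M) between the minima at the two ends of the path at ωB97X-D/def2-SVP//B3LYP-D3(BJ)/def2-SVP in the gas phase. On the geometries optimised at B3LYP-D3(BJ)/def2-SVP, the saddle point's and those of the minima on both sides, the barrier in free energy (harmonic, 1 M) above the minimum at the reactant end of the path in the gas phase comes to 5.5 kcal/mol at B3LYP-D3(BJ)/def2-SVP, 5.3 kcal/mol at B3LYP/6-31G(d), 8.5 kcal/mol at M06-2X/6-31G(d), 9.3 kcal/mol at PBE0-D3(BJ)/def2-SVP and 10.6 kcal/mol at ωB97X-D/def2-SVP. The blind forecast of 24.0 kcal/mol for the barrier in free energy (harmonic, 1 M) above the minimum at the reactant end of the path at ωB97X-D/def2-SVP//B3LYP-D3(BJ)/def2-SVP in the gas phase came out 13.4 kcal/mol too high.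

Going from the gas phase to the SMD (solvation model based on density) continuum model of toluene at B3LYP-D3(BJ)/def2-SVP, in electronic energy, raises the barrier, counted from the reactant at its lowest located minimum, by 1.2 kcal/mol. Going from the gas phase to the SMD (solvation model based on density) continuum model of acetonitrile at B3LYP-D3(BJ)/def2-SVP, in electronic energy, raises the barrier, counted from the reactant at its lowest located minimum, by 2.5 kcal/mol.

How long are the two breaking bonds? The optimised structure starts with C5-N3 at 1.51 Å at the reactant end of the path and N6-C4 at 1.51 Å. The saddle point has a single imaginary frequency of 509i cm-1 and C5-N3 at 1.88 Å at the transition state. The forecast of 2.05 Å for C5-N3 came out 0.17 Å too long. The same point has N6-C4 at 1.78 Å. The forecast of 2.15 Å for N6-C4 came out 0.37 Å too long. C5-N3 at the transition state, 1.88 Å, is longer than N6-C4, 1.78 Å. The blind forecast that N6-C4 would be the longer bond does not hold. Of the stretching of the two breaking bonds in the imaginary mode, C5-N3 makes up 54%.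

How far have the bonds come at that point? By bond order is meant the Wiberg bond order in the IAO basis, by charge the IAO charge, at B3LYP-D3(BJ)/def2-SVP. The saddle point has a bond order of 0.55 for C5-N3 at the transition state and a bond order of 0.60 for N6-C4. The neighbouring bonds show a bond order of 1.26 for C5-C8 and a bond order of 2.35 for N3-N6. The ring also has a bond order of 1.27 for C4-N7 and a bond order of 1.58 for N7-C8. C5-N3 has covered 41% of the way to its product bond order, and N6-C4 has covered 36% of the way to its product bond order. The two breaking bonds have made 39% of their change in bond order on average. The pair shows a synchronicity of 0.93 at the transition state, and along the path the bonds change in one stage. The blind forecast that the transition state would be central does not hold: the transition state is early.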